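Start with what sits at the reacting atoms of `CC(C)(C)[CH:7]=[N+:4]=[N-:1]`: C7 carries a tert-butyl group and one hydrogen, N4 carries a formal plus charge, and the end atom N1 carries a formal minus charge and no substituent. What about the partner? In `[CH:8]#[CH:5]`, acetylene, C8 and C5 each carry one hydrogen. On the other side stands `CC(C)(C)[C@@H:7]1[N:4]=[N:1][CH:5]=[CH:8]1`. As drawn, from left to right, this step is a 1,3-dipolar cycloaddition of a diazo compound to an alkyne. Which bonds are new on the product side? C7-C8 forms, and N1-C5 forms. The product is a ring of five atoms, three carbons and two nitrogens, with no formal charges. And what is gone? No bond is drawn as breaking, but C7-N4 drops to a single bond, and the triple bond C8-C5 becomes a double bond. C7 is the one ring atom with no double bond. The comparison is of electronic energies in the gas phase; the geometries come from B3LYP-D3(BJ)/def2-SVP and stay the same at both levels; by reaction energy is meant the difference between the separate, relaxed molecules of the two sides. This step's reaction energy reads -55.6 kcal/mol at M06-2X/def2-TZVP and -59.8 kcal/mol at ωB97M-V/def2-TZVP: the reaction energy shifts by -4.2 kcal/mol. Among the 479 steps counted for this class, the shift has a median of -5.3 kcal/mol, eight of ten from -6.2 kcal/mol to -4.4 kcal/mol; this step is among those counted and lies over that span. Given a further step of the class, take 5.3 kcal/mol off the value at M06-2X/def2-TZVP, and the result estimates its reaction energy at ωB97M-V/def2-TZVP, allowing 0.9 kcal/mol (how far the span above reaches from its median); what the margin covers is the shift's spread among the counted steps, not the error of either level. For this step the rule yields -55.6 kcal/mol less 5.3 kcal/mol, that is -60.9 kcal/mol, against -59.8 kcal/mol at ωB97M-V/def2-TZVP, a gap of 1.1 kcal/mol, outside the margin.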